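One bond has to be made and one broken in `CC(=O)OC[N+:9](=[CH2:6])[CH-:7]/[CH:1]=[C:8](/C)[CH3:4]>>CC(=O)OC[N:9]([CH3:6])/[CH:7]=[CH:1]\[C:8](C)=[CH2:4]`: H4-C6 forms and H4-C4 breaks. The atom H4 starts on the methyl carbon C4, which hangs on C8, and ends on the methylene carbon C6, which hangs on N9. The drawing also asks for changes along the chain between them: C4-C8 rises to a double bond, C1-C7 rises to a double bond, C8-C1 drops to a single bond and N9-C6 drops to a single bond. The formal charges on N9 and C7 are gone in the product.

The step drawn here, read from left to right, is a [1,6] shift of hydrogen from a methyl group, cis to the dipole on the far carbon of the vinyl group, to the methylene end of a vinyl azomethine ylide, giving an N-methyl-1-aminodiene.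

What has to be known before anyone quotes a barrier for this step? Which kind of energy is meant, how high is the saddle point in that energy, and from which point is the height counted? Each of these needs its own answer, and each answer needs its own number.

Unless something else is named, an energy here is an electronic energy at ωB97M-V/def2-TZVP on geometries from B3LYP-D3(BJ)/def2-SVP in the gas phase and a barrier is counted from the reactant at its lowest located minimum. For the bare electronic energy, the calculation finds a barrier that comes to 4.2 kcal/mol in electronic energy above the reactant at its lowest located minimum at ωB97M-V/def2-TZVP//B3LYP-D3(BJ)/def2-SVP in the gas phase.

Is that the whole of the energy, though? Zero-point energy is the vibrational energy that a molecule keeps even in its ground state, and the bare electronic energy leaves it out. With that term included, the step has a barrier that comes to 2.8 kcal/mol in electronic energy with zero-point energy above the reactant at its lowest located minimum at ωB97M-V/def2-TZVP//B3LYP-D3(BJ)/def2-SVP in the gas phase. As a shift, at B3LYP-D3(BJ)/def2-SVP in the gas phase, electronic energy with zero-point energy in place of electronic energy lowers the barrier, counted from the reactant at its lowest located minimum, by 1.4 kcal/mol.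

What does enthalpy say? Its count stands at a barrier that comes to 1.7 kcal/mol in enthalpy above the reactant at its lowest located minimum at ωB97M-V/def2-TZVP//B3LYP-D3(BJ)/def2-SVP in the gas phase. For the same comparison, at B3LYP-D3(BJ)/def2-SVP in the gas phase, enthalpy in place of electronic energy lowers the barrier, counted from the reactant at its lowest located minimum, by 2.5 kcal/mol.

And free energy, the kind usually asked for? The harmonic treatment yields a barrier that comes to 4.6 kcal/mol in free energy (harmonic, 1 atm) above the reactant at its lowest located minimum at ωB97M-V/def2-TZVP//B3LYP-D3(BJ)/def2-SVP in the gas phase. Checked against the electronic energy, at B3LYP-D3(BJ)/def2-SVP in the gas phase, free energy (harmonic, 1 atm) in place of electronic energy moves the barrier, counted from the reactant at its lowest located minimum, by 0.4 kcal/mol: the two values count as about the same.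

How much hangs on the treatment of the low modes? Treated after Grimme, they yield a barrier that comes to 4.0 kcal/mol in free energy (low modes after Grimme, 1 atm) above the reactant at its lowest located minimum at ωB97M-V/def2-TZVP//B3LYP-D3(BJ)/def2-SVP in the gas phase.

The standard state still has to be tested. With the other standard state, the harmonic count stands at a barrier that comes to 4.6 kcal/mol in free energy (harmonic, 1 M) above the reactant at its lowest located minimum at ωB97M-V/def2-TZVP//B3LYP-D3(BJ)/def2-SVP in the gas phase, and the Grimme count stands at a barrier that comes to 4.0 kcal/mol in free energy (low modes after Grimme, 1 M) above the reactant at its lowest located minimum at ωB97M-V/def2-TZVP//B3LYP-D3(BJ)/def2-SVP in the gas phase.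

Every number so far shares one zero. Only one molecule reacts here, with no partner to separate from it. Where else can the count begin? The minimum at the reactant end of the path is a starting point of its own, and from it the step has a barrier that comes to 4.9 kcal/mol in electronic energy above the minimum at the reactant end of the path at ωB97M-V/def2-TZVP//B3LYP-D3(BJ)/def2-SVP in the gas phase.

The remaining question is where the step leads. The step has a reaction energy that comes to -31.8 kcal/mol in electronic energy between the minima at the two ends of the path at ωB97M-V/def2-TZVP//B3LYP-D3(BJ)/def2-SVP in the gas phase. The same path has a reaction energy that comes to -26.8 kcal/mol in electronic energy between the minima at the two ends of the path at B3LYP-D3(BJ)/def2-SVP in the gas phase.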